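Student: In `CC(C)(O)[C:6](O)([OH:1])[CH2:3]O>>O[CH3:3].CC(C)(O)[C:6](O)=[O:1]`, what happens to the bonds, and how high is the barrier?

Tutor: On seeing only these structures, the forecaster thought of a hydrogen moving from oxygen to carbon while the carbon skeleton came apart. Before we follow that reasoning, let us read the drawing together. In the reactant, C6 carries two hydroxyl groups, a hydroxymethyl group through C3, and a carbon that bears a hydroxyl group and two methyl groups. One of the two hydroxyl groups on C6 is O1 with its hydrogen H1. In the products, C3-H1 forms, O1-H1 breaks and C6-C3 breaks, while C6-O1 rises to a double bond. That leaves a carboxylic acid group on one fragment, and the hydroxymethyl carbon leaves with H1 as the other.

Now back to the forecaster, who saw no number at all. The forecaster pictured the hydrogen shift running through a ring of four atoms: O1, C6, C3 and H1. The forecaster reasoned that such a shift should be costly because orbital overlap in that ring would be poor. It reasoned that a weak tetrahedral carbon should give way to a strong carbonyl. The forecaster thought this driving force should pull the barrier down somewhat, but it expected the cost of the ring to outweigh that pull. For the geometry, the forecaster expected the carbon-carbon bond to be well stretched because the departing carbon would need room to receive the hydrogen. It expected the new carbon-hydrogen bond to be only partly formed, with the hydrogen roughly midway between its two partners. The forecaster expected the product side to lie lower, so it judged that the transition state should not be late. It concluded that a partly moved hydrogen and a partly broken carbon-carbon bond should mean a central transition state.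

Now let us open the calculation and take one thing at a time, beginning with the carbon skeleton. The optimised reactant has a C6-C3 distance of 1.54 Å at the reactant end of the path. The saddle point has a C6-C3 distance of 2.01 Å at the transition state. The forecast of 2.05 Å for C6-C3 was 0.04 Å too long, which counts as a hit.

Next, follow the hydrogen on its way across the ring. On the oxygen side, the reactant has an O1-H1 distance of 0.97 Å at the reactant end of the path, and the saddle point has an O1-H1 distance of 1.29 Å at the transition state. On the carbon side, the methanol fragment has a C3-H1 distance of 1.11 Å at the product end of the path, and the saddle point has a C3-H1 distance of 1.39 Å at the transition state. The forecast of 1.48 Å for C3-H1 was 0.09 Å too long, which counts as a hit.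

What motion carries the molecule over the saddle point? The calculation finds a single imaginary frequency of 2008i cm-1. C3-H1 makes up 57% of the stretching of the three forming and breaking bonds in the imaginary mode, and O1-H1 makes up 43% of the stretching of the three forming and breaking bonds in the imaginary mode. For the carbon skeleton, C6-C3 makes up 1% of the stretching of the three forming and breaking bonds in the imaginary mode.

Let us turn to bond orders and charges, where by bond order is meant the Wiberg bond order in the IAO basis, by charge the IAO charge, at B3LYP-D3(BJ)/def2-SVP. The moving hydrogen is held by C3-H1 with a bond order of 0.30 at the transition state and O1-H1 with a bond order of 0.29. The heavy atoms of the ring show C6-C3 with a bond order of 0.43 and C6-O1 with a bond order of 1.11. Between the two breaking bonds, the bond order of O1-H1 at the transition state, 0.29, is smaller than that of C6-C3, 0.43.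

Charges are best read beside their starting values. The receiving carbon goes from a charge of -0.06 e on C3 at the reactant end of the path to a charge of -0.21 e on C3 at the transition state. Its old partner goes from a charge of 0.38 e on C6 at the reactant end of the path to a charge of 0.47 e on C6 at the transition state. The oxygen goes from a charge of -0.56 e on O1 at the reactant end of the path to a charge of -0.66 e on O1 at the transition state.

How far has each bond come by this point? C3-H1 has covered 31% of the way to its product bond order, and O1-H1 has covered 65% of the way to its product bond order. C6-C3 has covered 55% of the way to its product bond order, and on average the three forming and breaking bonds stand at 50% of their change in bond order. The same geometry carries a synchronicity of 0.81 at the transition state. Concerning the look of the transition state, the blind forecast that the transition state would be central holds: this is a central transition state.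

That leaves your second question, the energy. Here barriers are counted from the minimum at the reactant end of the path; unless something else is named they are given in electronic energy, in the gas phase, at ωB97M-V/def2-TZVP//B3LYP-D3(BJ)/def2-SVP. The step as a whole comes with a reaction energy in electronic energy between the minima at the two ends of the path at ωB97M-V/def2-TZVP//B3LYP-D3(BJ)/def2-SVP in the gas phase that comes to -2.3 kcal/mol. To get across, the molecule faces a 79.4 kcal/mol barrier in electronic energy above the minimum at the reactant end of the path at ωB97M-V/def2-TZVP//B3LYP-D3(BJ)/def2-SVP in the gas phase. The blind forecast of 57.0 kcal/mol for the barrier in electronic energy above the minimum at the reactant end of the path at ωB97M-V/def2-TZVP//B3LYP-D3(BJ)/def2-SVP in the gas phase was 22.4 kcal/mol too low.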